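How high is the barrier when this ring gives up sulfur dioxide, and which of the possible numbers should I quote?

Start with the drawing: `O=[S@@:3]1[CH2:5][C:1](C(F)F)=[CH:8][CH2:9][O:2]1>>O=[S:3]=[O:2].FC(F)[C:1](=[CH2:5])[CH:8]=[CH2:9]`. The ring holds six atoms: S3, O2, C9, C8, C1 and C5. S3 carries one further oxygen and is bonded to the methylene carbon C5 and to O2. C1 bears the difluoromethyl group and is double-bonded to C8. C9 is another methylene, between C8 and O2. C5-S3 and C9-O2 break. C1-C8 drops to a single bond, while C5-C1, C8-C9 and O2-S3 each rise to a double bond.

As drawn, from left to right, this step is a retro-hetero-Diels-Alder loss of sulfur dioxide from a sultine to a diene.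

The forecaster reasoned that the two breaking bonds were weak. It expected the growing conjugation of the diene to help both cleavages. The forecaster judged that sulfur dioxide would be a very stable fragment to lose. The difluoromethyl group on C1 was expected to change the barrier only slightly. For the energy of the whole step, the forecaster reasoned that the products would lie above the ring in electronic energy because two sigma bonds would be traded for two pi bonds and stronger conjugation. It expected the weakness of both broken bonds to temper that cost.

Before any energy, fix the convention: the level is ωB97M-V/def2-TZVP//B3LYP-D3(BJ)/def2-SVP in the gas phase and the energies are given in electronic energy, unless something else is named; a barrier is counted from the reactant at its lowest located minimum. This step's numbers are for its exo transition state, which lies above the endo one.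

Our starting point is a barrier in electronic energy above the reactant at its lowest located minimum at ωB97M-V/def2-TZVP//B3LYP-D3(BJ)/def2-SVP in the gas phase that comes to 29.6 kcal/mol. As for the height of this climb, the blind forecast of 27.0 kcal/mol for the barrier in electronic energy above the reactant at its lowest located minimum at ωB97M-V/def2-TZVP//B3LYP-D3(BJ)/def2-SVP in the gas phase lies 2.6 kcal/mol under the calculated value.

Now walk along the kinds of energy. Including zero-point energy, the step has a barrier in electronic energy with zero-point energy above the reactant at its lowest located minimum at ωB97M-V/def2-TZVP//B3LYP-D3(BJ)/def2-SVP in the gas phase that comes to 27.6 kcal/mol. Enthalpy comes next, with a barrier in enthalpy above the reactant at its lowest located minimum at ωB97M-V/def2-TZVP//B3LYP-D3(BJ)/def2-SVP in the gas phase that comes to 27.9 kcal/mol.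

The free energy of activation is the free-energy difference between the saddle point and the reactant, the quantity that enters the rate of the step.

Here the harmonic treatment gives a barrier in free energy (harmonic, 1 atm) above the reactant at its lowest located minimum at ωB97M-V/def2-TZVP//B3LYP-D3(BJ)/def2-SVP in the gas phase that comes to 26.7 kcal/mol. Treating the low modes after Grimme gives a barrier in free energy (low modes after Grimme, 1 atm) above the reactant at its lowest located minimum at ωB97M-V/def2-TZVP//B3LYP-D3(BJ)/def2-SVP in the gas phase that comes to 27.1 kcal/mol. With the standard state changed, the harmonic treatment gives a barrier in free energy (harmonic, 1 M) above the reactant at its lowest located minimum at ωB97M-V/def2-TZVP//B3LYP-D3(BJ)/def2-SVP in the gas phase that comes to 26.7 kcal/mol. The low-mode treatment then gives a barrier in free energy (low modes after Grimme, 1 M) above the reactant at its lowest located minimum at ωB97M-V/def2-TZVP//B3LYP-D3(BJ)/def2-SVP in the gas phase that comes to 27.1 kcal/mol.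

Finally, see where the step leads. The path ends with an 8.8 kcal/mol reaction energy in electronic energy between the minima at the two ends of the path at ωB97M-V/def2-TZVP//B3LYP-D3(BJ)/def2-SVP in the gas phase. The same two minima show an 11.8 kcal/mol reaction energy in electronic energy between the minima at the two ends of the path at B3LYP-D3(BJ)/def2-SVP in the gas phase. The separated products give an 11.4 kcal/mol reaction energy in electronic energy between the separate, relaxed molecules of the two sides at ωB97M-V/def2-TZVP//B3LYP-D3(BJ)/def2-SVP in the gas phase. The blind forecast of 12.0 kcal/mol for the reaction energy in electronic energy between the separate, relaxed molecules of the two sides at ωB97M-V/def2-TZVP//B3LYP-D3(BJ)/def2-SVP in the gas phase lies 0.6 kcal/mol over the calculated value and counts as a hit.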